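`O=[C:3]1[O:10][C@H:2]2[CH:6]=[CH:7][C@:1]1(C(F)(F)F)[CH:9]=[C:8]2c1ncco1>>O=[C:3]=[O:10].FC(F)(F)[c:1]1[cH:7][cH:6][cH:2][c:8](-c2ncco2)[cH:9]1`

`O=[C:3]1[O:10][C@@H:2]2[CH:6]=[CH:7][C@@:1]1(Cl)[CH:9]=[C:8]2c1ncco1>>O=[C:3]=[O:10].Cl[c:1]1[cH:7][cH:6][cH:2][c:8](-c2ncco2)[cH:9]1`

The two reactions shown share their class: either one, taken from left to right as drawn, is a retro-Diels-Alder loss of carbon dioxide from the bicyclic adduct of a 2-pyrone and an alkyne.

The two structures differ at one position: C1 bears a trifluoromethyl group in the trifluoromethyl member and a chlorine atom in the chloro member. On the left-hand side of each reaction stands one bicyclic molecule. Its bridgehead atoms C1 and C2 are linked by three bridges: the carbonyl carbon C3 with the ring oxygen O10, the alkene C7 and C6, and the alkene C9 and C8. C8 bears an oxazole ring. On the right-hand side stand two molecules: carbon dioxide, which holds C3 and O10, and a benzene ring of C1, C7, C6, C2, C8 and C9, with the oxazole ring on C8. Two bonds are gone: C1-C3 and C2-O10 break. O10-C3 rises to a double bond. C1-C7, C1-C9, C6-C2 and C2-C8, single on the left, gain double-bond character as bonds of the new ring. C7-C6 and C9-C8, double on the left, become bonds of that ring as well. The changed group sits on C1 on both sides: on the left on an atom whose bond to C3 breaks, on the right on a carbon of the benzene ring.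

The reaction energies compared are electronic ones, from the single level B3LYP-D3(BJ)/def2-SVP; for both members the reaction energy is taken between the separate, relaxed molecules of the two sides, right-hand side less left-hand side; two reaction energies within 1.0 kcal/mol of each other are too close to call; otherwise the more negative one is named as the lower; the same structures, those optimised in the gas phase, are used in both media.

Taken in the gas phase, the reaction energy is -48.7 kcal/mol in the trifluoromethyl member's case and -51.4 kcal/mol in the chloro member's: a difference of 2.7 kcal/mol, and the chloro member lies lower.

For the reaction energy in a conductor-like polarizable continuum model of acetonitrile the calculation returns -46.4 kcal/mol for the trifluoromethyl member and -48.8 kcal/mol for the chloro member: the chloro member is lower in reaction energy by 2.4 kcal/mol.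

Run the chloro member's reaction forwards and the trifluoromethyl member's backwards, on paper: the energy of that exchange is the chloro member's reaction energy less the trifluoromethyl member's.

From the gas phase to the conductor-like model of acetonitrile, +2.3 kcal/mol is the shift of the trifluoromethyl member's reaction energy and +2.6 kcal/mol that of the chloro member's; the difference between the two changes by 0.3 kcal/mol, from -2.7 kcal/mol to -2.4 kcal/mol.

For 329 counted pairs from 247 reactions of the class, the median shift of a reaction energy is 3.1 kcal/mol in size, the median change of a difference 0.3 kcal/mol; eight in ten differences change by 0.5 kcal/mol or less; for the 250 pairs that can be ranked in the gas phase, the ranking in the conductor-like model of acetonitrile is the same in 237, reversed in none and too close to call in 13; this pair is one of the pairs counted for the class.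

If a pair is a new one of this class, estimate the difference in the conductor-like model of acetonitrile by the one in the gas phase; eight times out of ten the two lie within 0.5 kcal/mol; the ranking is kept in 237 of 250 ranked pairs; for a single reaction energy the median shift is 3.1 kcal/mol: at least twice a difference's 0.3 kcal/mol; the 0.5 kcal/mol reflects how the differences scatter, not how accurate the continuum model is.

For this pair the rule is off by 0.3 kcal/mol, a miss within the 0.5 kcal/mol that covers eight pairs in ten; the ranking is the same both times: the chloro member lies lower in the gas phase and in the conductor-like model of acetonitrile.

How often such an estimate holds was counted on some computed cases of the class; for further cases it may hold less often.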